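`C/[N:6]=[C:9](C)/[CH:5]=[CH:3]/C`

Methyl groups sit on N6, C9 and C3 in `C/[N:6]=[C:9](C)/[CH:5]=[CH:3]/C>>C[N:6]1[C:9](C)=[CH:5][CH:3]1C`, and C3 and C5 each carry one hydrogen. What changes in this step is this: a carbon-nitrogen bond forms, a carbon-carbon single bond becomes a double bond, a carbon-carbon double bond becomes a single bond and a carbon-nitrogen double bond becomes a single bond; the class of this step holds steps that start from one molecule, taken from a public data set and computed anew, that share one pattern of such changes with it. In the steps of one class the same bonds change and the same ones share an atom; the members have at most 9 non-hydrogen atoms. The starting material is an open-chain imine with seven non-hydrogen atoms. Its nitrogen, N6, is double-bonded to C9, C9 is single-bonded to C5, and C5 is double-bonded to C3, so the imine double bond and the carbon-carbon double bond are joined through C9-C5. N6 and C3 stand at the two ends of this four-atom chain, and C9 and C5 stand inside it. The step joins these two ends within one molecule. C3-N6 forms as the new bond. C5-C3 drops to a single bond, C9-C5 rises to a double bond, and C9-N6 drops to a single bond. The product is a four-membered ring closed by that new bond: N6 now bears three carbons and no double bond, C9 and C5 hold the ring's one double bond, and C3 now bears nitrogen, a methyl group and a hydrogen beside C5. The two barriers are taken from the minimum at the reactant end of the path; one level serves throughout, B3LYP-D3(BJ)/def2-SVP in the gas phase, for geometries and harmonic frequencies too; in this class one molecule passes through the saddle point. No vibration is ever at rest; what all of them keep at absolute zero is the zero-point energy, and its change enters the barrier. For this step the calculation gives 42.8 kcal/mol in electronic energy and 41.6 kcal/mol with zero-point energy: its correction is -1.2 kcal/mol. In the 212 steps counted for this class the median correction is -1.3 kcal/mol, four in five from -2.0 kcal/mol to -0.8 kcal/mol; this step's correction lies inside that range. Taking 1.3 kcal/mol off the electronic barrier of each of these steps gave the one with zero-point energy to within 0.7 kcal/mol in at least four cases in five: the margin to keep. Tried on this step: 42.8 kcal/mol with 1.3 kcal/mol taken off comes to 41.5 kcal/mol; the calculation gives 41.6 kcal/mol: 0.1 kcal/mol off, inside the margin.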